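`Clc1ccc(/[CH:9]=[S+:3]/[O-:4])cc1.FC(F)(F)[C:5]#[CH:6]`

What changes in this ring closure when the group on C9 is a 4-chlorophenyl group in place of an isopropyl group?

Begin with what both reactions share. The partner is the same alkyne, `[CH:6]#[C:5]C(F)(F)F`, with its trifluoromethyl group on C5 and a hydrogen on C6. The other molecule in each case has a carbon-sulfur double bond, C9-S3, with O4 attached to S3. Here is the 4-chlorophenyl reaction as drawn: `Clc1ccc(/[CH:9]=[S+:3]/[O-:4])cc1.FC(F)(F)[C:5]#[CH:6]>>FC(F)(F)[C:5]1=[CH:6][C@H:9](c2ccc(Cl)cc2)[S:3][O:4]1`. Two bonds form, C9-C6 and O4-C5. C9-S3 drops to a single bond, C6-C5 drops to a double bond, and O4 stays attached to S3, so the product holds a ring of five atoms. The isopropyl member starts from `CC(C)/C=[S+]/[O-]` and makes the same two new bonds.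

Now look at what differs. The one change is the group on C9, and C9 is an atom that gains a bond, so the change sits directly on a reacting atom. That leaves three questions. How high is the barrier in each member? What does the new bond at C9 look like at the transition state? And what of the other new bond, at O4?

Barriers are counted from the separated molecules; unless something else is named they are given in electronic energy, in the gas phase, at ωB97M-V/def2-TZVP//B3LYP-D3(BJ)/def2-SVP. For the barrier itself, from the isopropyl member to the 4-chlorophenyl member the barrier in electronic energy above the separated molecules at ωB97M-V/def2-TZVP//B3LYP-D3(BJ)/def2-SVP in the gas phase goes down by 2.2 kcal/mol, from 19.2 kcal/mol to 17.0 kcal/mol.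

Next, the transition state of each member, where the reacting atoms form a ring of five atoms. By bond order is meant the Wiberg bond order in the IAO basis, at B3LYP-D3(BJ)/def2-SVP. The transition state is early in both members. Take the bonds one at a time, beginning at the atom that carries the group. The optimised structures have 2.23 Å for C9-C6 and 2.15 Å for O4-C5 at the transition state of the isopropyl member, and 2.25 Å for C9-C6 and 2.09 Å for O4-C5 at the transition state of the 4-chlorophenyl member. The two members are about the same in the C9-C6 distance and the mean share of their change in bond order that the two forming bonds have made, all at the transition state.

What about the second new bond, at the far side of the ring? O4-C5 at the transition state of the 4-chlorophenyl member, 2.09 Å, is shorter than that bond at the transition state of the isopropyl member, 2.15 Å.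

How evenly do the two new bonds change in each member? The synchronicity at the transition state of the 4-chlorophenyl member, 0.94, is larger than that at the transition state of the isopropyl member, 0.88.

And where does the step end? For the finished ring, the reaction energy in electronic energy between the separate, relaxed molecules of the two sides at ωB97M-V/def2-TZVP//B3LYP-D3(BJ)/def2-SVP in the gas phase for the isopropyl member, -57.6 kcal/mol, is lower than that for the 4-chlorophenyl member, -56.2 kcal/mol.

Take one last look at the barriers: the barrier in electronic energy above the separated molecules at B3LYP-D3(BJ)/def2-SVP in the gas phase for the isopropyl member, 9.2 kcal/mol, and that for the 4-chlorophenyl member, 8.3 kcal/mol, are about the same.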